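`FC(F)(F)C1CC[C:3](=[O+:7][O-:4])CC1`

The reactant is built on a six-membered carbon ring with a trifluoromethyl group on one ring carbon. Across the ring from that carbon lies C3, flanked by two methylene groups. C3 has a double bond to O7, which bears a formal positive charge, and O7 is bonded to the terminal O4, which bears a formal negative charge. The step is drawn as `FC(F)(F)C1CC[C:3](=[O+:7][O-:4])CC1>>FC(F)(F)C1CC[C:3]2(CC1)[O:4][O:7]2`. As drawn, from left to right, this step is a closure of a carbonyl oxide to a dioxirane. In the drawing, C3-O4 forms and C3-O7 drops to a single bond, and the product carries no formal charges. How high is the climb to the saddle point? How does that number depend on the kind of energy quoted, and from where is it counted?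

The level is ωB97M-V/def2-TZVP//B3LYP-D3(BJ)/def2-SVP in the gas phase, the energies are given in electronic energy and a barrier is counted from the reactant at its lowest located minimum, unless something else is named. On this footing, the closure has a barrier that comes to 19.4 kcal/mol above the reactant at its lowest located minimum, in electronic energy at ωB97M-V/def2-TZVP//B3LYP-D3(BJ)/def2-SVP in the gas phase. Zero-point energy is the next term to bring in: the step shows a barrier that comes to 18.8 kcal/mol above the reactant at its lowest located minimum, in electronic energy with zero-point energy at ωB97M-V/def2-TZVP//B3LYP-D3(BJ)/def2-SVP in the gas phase. The enthalpy of activation is the difference in enthalpy between the saddle point and the reactant. The calculation places the step at a barrier that comes to 18.5 kcal/mol above the reactant at its lowest located minimum, in enthalpy at ωB97M-V/def2-TZVP//B3LYP-D3(BJ)/def2-SVP in the gas phase. The harmonic treatment then leads to a barrier that comes to 19.4 kcal/mol above the reactant at its lowest located minimum, in free energy (harmonic, 1 atm) at ωB97M-V/def2-TZVP//B3LYP-D3(BJ)/def2-SVP in the gas phase. With the other standard state, the step has a barrier that comes to 19.4 kcal/mol above the reactant at its lowest located minimum, in free energy (harmonic, 1 M) at ωB97M-V/def2-TZVP//B3LYP-D3(BJ)/def2-SVP in the gas phase. The treatment of the low modes is the next choice, and it gives a barrier that comes to 19.2 kcal/mol above the reactant at its lowest located minimum, in free energy (low modes after Grimme, 1 atm) at ωB97M-V/def2-TZVP//B3LYP-D3(BJ)/def2-SVP in the gas phase. Its counterpart at the other standard state is a barrier that comes to 19.2 kcal/mol above the reactant at its lowest located minimum, in free energy (low modes after Grimme, 1 M) at ωB97M-V/def2-TZVP//B3LYP-D3(BJ)/def2-SVP in the gas phase.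

What of the starting point? One molecule reacts here, so the count begins from that molecule. The path offers a starting point of its own, and the closure has a barrier that comes to 19.4 kcal/mol above the minimum at the reactant end of the path, in electronic energy at ωB97M-V/def2-TZVP//B3LYP-D3(BJ)/def2-SVP in the gas phase.

Where does the step lead? The closure has a reaction energy of -21.5 kcal/mol between the minima at the two ends of the path, in electronic energy at B3LYP-D3(BJ)/def2-SVP in the gas phase. The step shows a reaction energy of -26.3 kcal/mol between the minima at the two ends of the path, in electronic energy at ωB97M-V/def2-TZVP//B3LYP-D3(BJ)/def2-SVP in the gas phase.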